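The structures in `CC(Cl)=[C:9]=[O:6].C[C:3](F)=[C:5]=O>>C/C(Cl)=[C:9]1/[O:6][C:5](=O)[C@:3]1(C)F` show which groups sit on the reacting atoms. C3 carries a methyl group and a fluorine atom and is doubly bonded to C5, the carbonyl carbon of its own molecule. C9 is the central carbon of the other molecule, doubly bonded to O6 on one side and, on the other, to a carbon that bears a methyl group and a chlorine atom. On the right, C3-C9 and C5-O6 are new bonds, and the product holds a four-membered ring of C9, O6, C5 and C3. C3-C5 drops to a single bond, and C9-O6 drops to a single bond. C5 keeps its carbonyl oxygen, and the carbon bearing the chlorine atom remains doubly bonded to C9, outside the ring. As drawn, from left to right, this step is a [2+2] cycloaddition of two ketenes to a 4-alkylidene beta-lactone (the diketene type).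

The saddle point of this step and the minima on both sides were optimised at B3LYP-D3(BJ)/def2-SVP in the gas phase, and every other level here is a single point on those geometries. How high is the barrier, and how far does its value differ from one level to another on these same structures? Unless something else is named, an energy here is an electronic energy at B3LYP-D3(BJ)/def2-SVP in the gas phase, and a barrier is counted from the separated molecules.

Consider first the level that keeps the basis set of the geometry's own level and changes the functional. In electronic energy in the gas phase, the change from B3LYP-D3(BJ)/def2-SVP to PBE0-D3(BJ)/def2-SVP//B3LYP-D3(BJ)/def2-SVP lowers the barrier, counted from the separated molecules, by 1.8 kcal/mol. The next level keeps that second functional and changes the basis set. In electronic energy in the gas phase, the change from B3LYP-D3(BJ)/def2-SVP to PBE0-D3(BJ)/def2-TZVP//B3LYP-D3(BJ)/def2-SVP moves the barrier, counted from the separated molecules, by 0.4 kcal/mol, which counts as about the same.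

What, then, are the barriers themselves, in the same order of levels? Keeping the structures of the saddle point and of the minima on both sides as B3LYP-D3(BJ)/def2-SVP gave them, the barrier in electronic energy above the separated molecules in the gas phase is 9.9 kcal/mol at B3LYP-D3(BJ)/def2-SVP, 8.1 kcal/mol at PBE0-D3(BJ)/def2-SVP and 10.3 kcal/mol at PBE0-D3(BJ)/def2-TZVP.

Now the reaction energy of the whole step, taken over the same three levels. The calculation arrives at a reaction energy of -46.7 kcal/mol in electronic energy between the separate, relaxed molecules of the two sides at B3LYP-D3(BJ)/def2-SVP in the gas phase. Next comes a reaction energy of -54.7 kcal/mol in electronic energy between the separate, relaxed molecules of the two sides at PBE0-D3(BJ)/def2-SVP//B3LYP-D3(BJ)/def2-SVP in the gas phase. Then comes a reaction energy of -50.4 kcal/mol in electronic energy between the separate, relaxed molecules of the two sides at PBE0-D3(BJ)/def2-TZVP//B3LYP-D3(BJ)/def2-SVP in the gas phase.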